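What strikes the eye in `C/[N+:5]([CH2-:4])=[CH:7]/[C:2](C)=O.COC(=O)[CH:1]=[CH2:8]>>COC(=O)[C@@H:1]1[C@H:7]([C:2](C)=O)[N:5](C)[CH2:4][CH2:8]1` is the contrast between the two carbon ends of the left-hand molecule: C4 is a bare methylene end, whereas C7 carries the acetyl group. That contrast was the forecaster's first thought on seeing the structures.

As drawn, from left to right, this step is a 1,3-dipolar cycloaddition of an azomethine ylide to an alkene.

Partner A is `[CH2-:4]/[N+:5](C)=[CH:7]\[C:2](C)=O`, which bears C2, C4, N5 and C7, and partner B is `[CH2:8]=[CH:1]C(=O)OC`, which bears C1 and C8. The product as drawn holds a five-membered ring with one nitrogen. C7-C1 and C4-C8 are its new bonds, and C1-C8 and N5-C7 each drop to a single bond. The ester group stands on C1 and the acetyl group on C7, so these two substituents end up on neighbouring ring atoms. The transition state treated here is the exo one.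

The forecaster reasoned that C4 would be the better nucleophile because it had no stabilising substituent. The ester group should polarise the alkene and make C8 its electrophilic end. The forecaster thought that the acetyl group would delocalise negative charge and damp the nucleophilicity of C7. C1 should be the less electrophilic alkene carbon. The forecaster concluded that C4-C8 should be the shorter forming bond and that C7-C1 should lag well behind.

For the barrier, the forecaster argued that the cost would lie in losing the conjugation of the dipole and in pairing two molecules into one. Both reactants should be reactive, which would keep the electronic part of the barrier down. The forecaster assumed that the acetyl group would push it up somewhat and that the free energy would carry an entropic cost for the association. The forecaster inferred an early saddle point because the step should be strongly exergonic and the forming bonds should still be long.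

The calculation locates a saddle point with a single imaginary frequency of 290i cm-1. In that mode, C4-C8 makes up 86% of the stretching of the two forming bonds in the imaginary mode, and C7-C1 makes up 14% of the stretching of the two forming bonds in the imaginary mode.

Begin with the contact between the two methylene ends. The optimised structure has a C4-C8 distance of 2.19 Å at the transition state. The forecast of 2.20 Å for C4-C8 proved 0.01 Å too long, which counts as a hit.

The other new bond joins the carbon bearing the acetyl group to the carbon bearing the ester group. For this contact the optimised structure has a C7-C1 distance of 2.76 Å. The forecast of 2.55 Å for C7-C1 proved 0.21 Å too short.

Both distances can be set beside the closed ring, where the path reaches a C4-C8 distance of 1.56 Å at the product end of the path and a C7-C1 distance of 1.55 Å.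

The next question is how much bonding these contacts carry at the saddle point. By bond order is meant the Wiberg bond order in the IAO basis, by charge the IAO charge, at B3LYP-D3(BJ)/def2-SVP. The two forming bonds show a bond order of 0.36 for C4-C8 at the transition state and a bond order of 0.16 for C7-C1. Among the bonds present from the start, the computed structure has a bond order of 1.56 for C1-C8, a bond order of 1.34 for C4-N5 and a bond order of 1.15 for C7-C2.

C4-C8 has covered 35% of the way to its product bond order, and C7-C1 has covered 15% of the way to its product bond order. The two forming bonds have made 25% of their change in bond order on average. The pair has a synchronicity of 0.60 at the transition state. On the place of the saddle point along the path, the blind forecast that the transition state would be early holds: the saddle point is early.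

Charge moves between the molecules as well. Partner A has given up 0.14 e of charge at the transition state, and partner B has taken up 0.14 e of charge at the transition state.

What remains is the energy of the step. Here the level is ωB97M-V/def2-TZVP//B3LYP-D3(BJ)/def2-SVP in the gas phase, energies are told in free energy (low modes after Grimme, 1 M) and a barrier is measured from the separated molecules, save where something else is named. From one side of the reaction to the other, the calculation gives a reaction energy of -39.3 kcal/mol in free energy (low modes after Grimme, 1 M) between the separate, relaxed molecules of the two sides at ωB97M-V/def2-TZVP//B3LYP-D3(BJ)/def2-SVP in the gas phase. For the height of the barrier, on the geometries optimised at B3LYP-D3(BJ)/def2-SVP, the saddle point's and those of the minima on both sides, the barrier in free energy (low modes after Grimme, 1 M) above the separated molecules in the gas phase comes to 7.2 kcal/mol at B3LYP-D3(BJ)/def2-SVP, 13.4 kcal/mol at M06-2X/def2-TZVP, 6.7 kcal/mol at PBE0-D3(BJ)/def2-SVP, 14.9 kcal/mol at ωB97X-D/def2-TZVP and 13.9 kcal/mol at ωB97M-V/def2-TZVP. The blind forecast of 21.0 kcal/mol for the barrier in free energy (low modes after Grimme, 1 M) above the separated molecules at ωB97M-V/def2-TZVP//B3LYP-D3(BJ)/def2-SVP in the gas phase proved 7.1 kcal/mol too high.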